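The reaction of the 3-fluorophenyl member is drawn as `C[CH:1]([CH3:5])[S@@+:3](C)[CH-:6]c1cccc(F)c1>>C[CH:1]=[CH2:5].C[S:3][CH2:6]c1cccc(F)c1`. Sulfur S3 bears a formal positive charge and three carbon groups: a methyl group, the isopropyl carbon C1 and the carbanion carbon C6, which bears the formal negative charge and the aryl ring. C5 is a methyl end of the isopropyl group, and H5 sits on it. As drawn, H5-C6 forms, H5-C5 breaks and C1-S3 breaks, leaving propene and a thioether. The pentafluorophenyl member, `C[CH:1]([CH3:5])[S@+:3](C)[CH-:6]c1c(F)c(F)c(F)c(F)c1F`, differs in the group on C6 alone. The change sits directly on an atom that gains a bond.

The forecaster reasoned that the step would consume the anionic character of C6. It expected one meta fluorine to leave the 3-fluorophenyl ylide a reasonably basic carbanion eager to take the proton. The forecaster expected five fluorines to make the pentafluorophenyl ylide a flatter, delocalized and less basic anion. The forecaster reasoned that stabilizing the reactant beyond the transition state would raise the barrier. The forecaster expected the 3-fluorophenyl member to have the lower barrier, and it expected a clear margin between the two.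

The setting, unless another is named: electronic energy, ωB97M-V/def2-TZVP//B3LYP-D3(BJ)/def2-SVP, the gas phase, with a barrier measured from the reactant at its lowest located minimum. The blind forecast that the 3-fluorophenyl member would have the lower barrier holds: the barrier in electronic energy above the reactant at its lowest located minimum at ωB97M-V/def2-TZVP//B3LYP-D3(BJ)/def2-SVP in the gas phase for the 3-fluorophenyl member, 22.7 kcal/mol, is lower than that for the pentafluorophenyl member, 23.8 kcal/mol. As to the size of the separation, the blind forecast of 4.0 kcal/mol for the gap by which the 3-fluorophenyl member would lie below the other, both barriers taken in electronic energy above the reactant at its lowest located minimum at ωB97M-V/def2-TZVP//B3LYP-D3(BJ)/def2-SVP in the gas phase, came out 2.9 kcal/mol too large. The barrier in electronic energy above the reactant at its lowest located minimum at ωB97M-V/def2-TZVP//B3LYP-D3(BJ)/def2-SVP in the gas phase of the pentafluorophenyl member lies 1.1 kcal/mol above that of the 3-fluorophenyl member.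

For the transition states, the bond orders are of Wiberg's kind, in the IAO basis and the charges are IAO charges, at B3LYP-D3(BJ)/def2-SVP. The ring was changed on C6. The bond to ask about next is H5-C6. The calculation has H5-C6 measuring 1.64 Å at the transition state of the 3-fluorophenyl member, beside H5-C6 measuring 1.61 Å at the transition state of the pentafluorophenyl member. The other bond to H5 is H5-C5, the one that breaks. H5-C6 at the transition state of the 3-fluorophenyl member, 1.64 Å, is longer than H5-C5, 1.24 Å, and H5-C5 at the transition state of the pentafluorophenyl member, 1.25 Å, is shorter than H5-C6, 1.61 Å. Each member's own progress comes next. At the transition state of the 3-fluorophenyl member, H5-C5 and H5-C6 are about equally far along, and at the transition state of the pentafluorophenyl member, H5-C5 and H5-C6 are about equally far along.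

The remaining drawn change is the loss of C1-S3. At the transition state of the 3-fluorophenyl member, C1-S3 is further along than H5-C6, and at the transition state of the pentafluorophenyl member, H5-C6 is less advanced than C1-S3. The two members are about the same in the H5-C5 distance, the C1-S3 distance, the charge on H5, the charge on C5, the charge on S3 and the charge on C6, all at the transition state. At the carbon parting from sulfur, the optimised structures show C1 with a charge of -0.13 e at the transition state of the 3-fluorophenyl member, beside C1 with a charge of -0.11 e at the transition state of the pentafluorophenyl member.

The overall position along the path is a separate matter. The transition state of the 3-fluorophenyl member is early, and the transition state of the pentafluorophenyl member is central. The step ends at propene and the thioether in both members. The reaction energy in electronic energy between the separate, relaxed molecules of the two sides at ωB97M-V/def2-TZVP//B3LYP-D3(BJ)/def2-SVP in the gas phase for the 3-fluorophenyl member, -20.8 kcal/mol, is lower than that for the pentafluorophenyl member, -18.9 kcal/mol. A second pair of barriers stands beside the first. The barrier in electronic energy above the reactant at its lowest located minimum at B3LYP-D3(BJ)/def2-SVP in the gas phase for the 3-fluorophenyl member, 12.4 kcal/mol, and that for the pentafluorophenyl member, 13.1 kcal/mol, are about the same.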